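In `[CH:7]#[N+:6][NH-:1].CCN(C)[C:4]#[N:9]>>CCN(C)[c:4]1[nH:1][n:6][cH:7][n:9]1`, the cyano carbon C4 carries a nitrogen with one methyl and one ethyl group, while C7 and N1 at the two ends of the other partner each carry one hydrogen. The step drawn here, read from left to right, is a 1,3-dipolar cycloaddition of a nitrile imine to a nitrile. N9, the other end of the cyano group, carries no further group, and N6, which links C7 and N1, holds the formal positive charge against the formal negative charge on N1. Two bonds form: C7-N9 joins the hydrogen-bearing carbon to the cyano nitrogen, and N1-C4 joins the hydrogen-bearing nitrogen to the cyano carbon. C7-N6 and N9-C4 are drawn triple in the reactants. The product has a new ring of five atoms, with the amino nitrogen on C4, a hydrogen on C7 and a hydrogen on N1, and no formal charges. Counted from the separated molecules: electronic energies, gas phase, geometries from B3LYP-D3(BJ)/def2-SVP throughout. From B3LYP-D3(BJ)/def2-SVP to ωB97M-V/def2-TZVP this step's barrier goes from 3.7 kcal/mol to 6.9 kcal/mol: by +3.2 kcal/mol. That move has a median of +3.8 kcal/mol in its class (39 steps computed alike) and runs from +2.6 kcal/mol to +4.9 kcal/mol in eight of ten: this step lies inside that span. For a next step computed alike expect the barrier at ωB97M-V/def2-TZVP within 1.2 kcal/mol of its barrier at B3LYP-D3(BJ)/def2-SVP plus the class's median: eight of ten or more of the counted steps lay inside. If nothing is added, this step's barrier at B3LYP-D3(BJ)/def2-SVP is 3.2 kcal/mol off the one at ωB97M-V/def2-TZVP; with the median added the sum reads 7.5 kcal/mol and misses by 0.6 kcal/mol: within the allowance. This step belongs to the 39 steps counted.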